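The two molecules are the imine `[CH2:7]=[NH:6]` and the alcohol `C#[C:8][CH:3](C)[OH:1]`. In the imine, N6 carries one hydrogen and is doubly bonded to the methylene carbon C7. In the alcohol, the carbinol carbon C3 bears a methyl group, one hydrogen, the hydroxyl oxygen O1 with its hydrogen H1, and the alkynyl carbon C8, which is triply bonded to a terminal carbon.

Which bonds must change? The products are `C[CH:3]=[O:1]` and `C#[C:8][CH2:7][NH2:6]`. C7-C8 forms and N6-H1 forms. C8-C3 breaks and H1-O1 breaks. C3-O1 rises to a double bond, and C7-N6 drops to a single bond. The reacting atoms N6, C7, C8, C3, O1 and H1 form a ring of six atoms at the transition state.

How would the hydrogen and the alkynyl group be timed? The forecaster reasoned that H1 is the most mobile part of the ring. It reasoned that moving H1 toward N6 would build alkoxide character on O1, and that this would push the alkynyl group off C3 toward C7. The oxygen-hydrogen bond was therefore expected to change before the new nitrogen-hydrogen bond.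

How hard should the step be, and what shape should its path have? The forecaster thought the difficulty lay at C8, which would have to be partly bonded to C3 and C7 at once. It expected a demanding barrier on that ground. The forecaster pictured bond making and bond breaking at carbon as evenly advanced at the saddle, so it expected a central transition state. With one saddle and no intermediate, the path should run in one stage.

Now the calculation, and the conventions come before anything else: what follows is electronic energy at B3LYP-D3(BJ)/def2-SVP in the gas phase wherever nothing else is named, with each barrier counted from the complex of the two partners; charges are IAO charges and bond orders are Wiberg bond orders in the IAO basis.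

Where do the atoms of the ring stand at the reactant end of the stretch? The calculation finds that at 1% of the stretch of the path in which the bonds change the electronic energy at B3LYP-D3(BJ)/def2-SVP in the gas phase is 15.5 kcal/mol above the complex of the two partners, with C7-C8 at 2.38 Å (bond order 0.09), N6-H1 at 1.64 Å (0.16), C8-C3 at 1.50 Å (1.00), H1-O1 at 0.99 Å (0.71).

Where along the stretch is the top? In the computed path the transition state lies at 44% of the stretch of the path in which the bonds change. On its position, the blind forecast that the transition state would be central holds: judged by how far the bond changes have come, the transition state is central.

How high is that top? The saddle point of the path stands for a barrier in electronic energy above the complex of the two partners at B3LYP-D3(BJ)/def2-SVP in the gas phase that comes to 40.5 kcal/mol. Single-point energies on the same geometries give a barrier in electronic energy above the complex of the two partners at ωB97M-V/def2-TZVP//B3LYP-D3(BJ)/def2-SVP in the gas phase that comes to 48.9 kcal/mol. For the height, the blind forecast of 35.0 kcal/mol for the barrier in electronic energy above the complex of the two partners at B3LYP-D3(BJ)/def2-SVP in the gas phase lies 5.5 kcal/mol under the calculated value.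

Do the four bonds change as one, or in sequence? The hydrogen is looked at beside the old carbon-carbon bond: along the path H1-O1 changes before C8-C3. For the two carbon-carbon bonds, along the path C7-C8 changes before C8-C3. Along the path H1-O1 and C7-C8 change together. Concerning the two bonds to H1, the blind forecast that H1-O1 would change before N6-H1 along the path stays open: the calculation does not settle it. The forecast that the path would run in one stage holds: along the path the bonds change in one stage.

What remains at the product end? The distances to look at are those between C8 and C3 and between H1 and O1: at 96% of the stretch of the path in which the bonds change the electronic energy at B3LYP-D3(BJ)/def2-SVP in the gas phase is 10.2 kcal/mol above the complex of the two partners, with C7-C8 at 1.50 Å (bond order 0.99), N6-H1 at 1.02 Å (0.86), C8-C3 at 2.27 Å (0.11), H1-O1 at 1.80 Å (0.06).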